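How high is the barrier for this azide and this alkyne, and is there one number for it?

Let us read the groups off the drawing first: `N#Cc1ccc([N:6]=[N+:5]=[N-:8])cc1.CO[C:4]#[C:3]C>>CO[c:4]1[n:6](-c2ccc(C#N)cc2)[n:5][n:8][c:3]1C`. N6 bears the benzene ring with the cyano group, and N8 is the terminal nitrogen of the azide. C4 bears the methoxy group and C3 bears a methyl group. The new bonds are N6-C4 and N8-C3, and they close a five-membered ring.

The step drawn here, read from left to right, is a 1,3-dipolar cycloaddition of an azide to an alkyne.

From these structures, the forecaster reasoned that the methoxy group would make C3 the nucleophilic end of the alkyne and C4 the electrophilic end. It reasoned that N8 would be the electrophilic site of the azide and N6 the nucleophilic one, so this pairing should bring the barrier down. It thought the groups beside the new bonds would give part of that back. The forecaster reasoned that a triple bond and a cumulated azide would give way to a triazole ring with two new sigma bonds, so the step should release energy. It expected the neighbouring groups to trim that release.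

Here the level is ωB97M-V/def2-TZVP//B3LYP-D3(BJ)/def2-SVP in the gas phase, energies are told in electronic energy and a barrier is measured from the separated molecules, save where something else is named.

On that footing the calculation gives a barrier of 18.5 kcal/mol at ωB97M-V/def2-TZVP//B3LYP-D3(BJ)/def2-SVP in the gas phase, in electronic energy, above the separated molecules. The blind forecast of 24.0 kcal/mol for the barrier in electronic energy above the separated molecules at ωB97M-V/def2-TZVP//B3LYP-D3(BJ)/def2-SVP in the gas phase came out 5.5 kcal/mol too high.

Now we change the kind of energy. Zero-point energy is the vibrational energy that a molecule keeps even in its lowest state. With that term, the step shows a barrier of 19.2 kcal/mol at ωB97M-V/def2-TZVP//B3LYP-D3(BJ)/def2-SVP in the gas phase, in electronic energy with zero-point energy, above the separated molecules. Enthalpy brings a barrier of 18.9 kcal/mol at ωB97M-V/def2-TZVP//B3LYP-D3(BJ)/def2-SVP in the gas phase, in enthalpy, above the separated molecules. Free energy brings a barrier of 31.5 kcal/mol at ωB97M-V/def2-TZVP//B3LYP-D3(BJ)/def2-SVP in the gas phase, in free energy (harmonic, 1 atm), above the separated molecules. With the low modes treated differently, the step has a barrier of 32.5 kcal/mol at ωB97M-V/def2-TZVP//B3LYP-D3(BJ)/def2-SVP in the gas phase, in free energy (low modes after Grimme, 1 atm), above the separated molecules. A change of standard state gives a barrier of 29.6 kcal/mol at ωB97M-V/def2-TZVP//B3LYP-D3(BJ)/def2-SVP in the gas phase, in free energy (harmonic, 1 M), above the separated molecules and a barrier of 30.6 kcal/mol at ωB97M-V/def2-TZVP//B3LYP-D3(BJ)/def2-SVP in the gas phase, in free energy (low modes after Grimme, 1 M), above the separated molecules.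

Next comes the method: keeping the structures of the saddle point and of the minima on both sides as B3LYP-D3(BJ)/def2-SVP gave them, the barrier in electronic energy above the separated molecules in the gas phase is 12.6 kcal/mol at B3LYP-D3(BJ)/def2-SVP, 11.5 kcal/mol at B3LYP-D3(BJ)/6-31G(d), 17.0 kcal/mol at M06-2X/6-31G(d), 12.9 kcal/mol at PBE0-D3(BJ)/def2-SVP and 18.5 kcal/mol at ωB97M-V/def2-TZVP. Taken one at a time, set against B3LYP-D3(BJ)/def2-SVP, B3LYP-D3(BJ)/6-31G(d)//B3LYP-D3(BJ)/def2-SVP lowers the barrier, counted from the separated molecules, by 1.1 kcal/mol; both barriers are in electronic energy in the gas phase. Set against B3LYP-D3(BJ)/def2-SVP, M06-2X/6-31G(d)//B3LYP-D3(BJ)/def2-SVP raises the barrier, counted from the separated molecules, by 4.4 kcal/mol; both barriers are in electronic energy in the gas phase. Set against B3LYP-D3(BJ)/def2-SVP, PBE0-D3(BJ)/def2-SVP//B3LYP-D3(BJ)/def2-SVP moves the barrier, counted from the separated molecules, by 0.3 kcal/mol: the two values count as about the same; both barriers are in electronic energy in the gas phase.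

Solvent models come last. For acetonitrile, at B3LYP-D3(BJ)/def2-SVP, in electronic energy, a conductor-like polarizable continuum model of acetonitrile in place of the gas phase raises the barrier, counted from the separated molecules, by 2.6 kcal/mol. The second model of that solvent comes next: at B3LYP-D3(BJ)/def2-SVP, in electronic energy, the SMD (solvation model based on density) continuum model of acetonitrile in place of the gas phase raises the barrier, counted from the separated molecules, by 1.6 kcal/mol. For toluene, at B3LYP-D3(BJ)/def2-SVP, in electronic energy, a conductor-like polarizable continuum model of toluene in place of the gas phase raises the barrier, counted from the separated molecules, by 1.4 kcal/mol. The second model of toluene completes the set: at B3LYP-D3(BJ)/def2-SVP, in electronic energy, the SMD (solvation model based on density) continuum model of toluene in place of the gas phase moves the barrier, counted from the separated molecules, by 0.3 kcal/mol: the two values count as about the same.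

Where does the step lead? The path closes with a -69.5 kcal/mol reaction energy at ωB97M-V/def2-TZVP//B3LYP-D3(BJ)/def2-SVP in the gas phase, in electronic energy, between the minima at the two ends of the path. The geometry's own method reports a -66.5 kcal/mol reaction energy at B3LYP-D3(BJ)/def2-SVP in the gas phase, in electronic energy, between the minima at the two ends of the path. The two sides show a -75.5 kcal/mol reaction energy at ωB97M-V/def2-TZVP//B3LYP-D3(BJ)/def2-SVP in the gas phase, in electronic energy, between the separate, relaxed molecules of the two sides. The blind forecast of -52.0 kcal/mol for the reaction energy in electronic energy between the separate, relaxed molecules of the two sides at ωB97M-V/def2-TZVP//B3LYP-D3(BJ)/def2-SVP in the gas phase came out 23.5 kcal/mol too high.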